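`C[n:6]1[n:8][n:9][c:5](-c2cccc(F)c2)[n:7]1`

A: A methyl group sits on N6, and a phenyl ring bearing fluorine sits on C5. The reactant is a five-membered ring of four nitrogens and one carbon. N7 stands between N6 and C5.

B: Show me the step as drawn.

A: `C[n:6]1[n:8][n:9][c:5](-c2cccc(F)c2)[n:7]1>>C[N-:6][N+:7]#[C:5]c1cccc(F)c1.[N:8]#[N:9]`

B: What is it called?

A: As drawn, from left to right, this step is a loss of dinitrogen from a 2,5-disubstituted tetrazole to a nitrile imine.

B: Which bonds go?

A: C5-N9 breaks and N6-N8 breaks. N8 and N9 leave as dinitrogen, and the right-hand side draws C5-N7 as a triple bond.

B: What would one expect from these structures alone?

A: The forecaster reasoned that the stabilized ring and the high-energy open fragment would make the step strongly uphill. It expected the transition state to sit late, with both breaking bonds already long.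

B: And the sequence of the two cleavages?

A: The forecaster judged N6-N8 the weaker bond and expected it to lead. It reasoned that N6 would be the natural site for the negative charge. The forecaster thought C5-N9 would be stiffer and that the aryl ring on C5 would hold it until the cleavage had advanced.

B: Would an intermediate lie between those two events?

A: It expected none, so the path should run through one transition state.

B: And the height of the barrier?

A: The forecaster inferred the barrier from the harsh conditions that thermal fragmentation of these tetrazoles would need. It judged the fluoroaryl group a mild perturbation.

B: Then let us follow the path. What are the conventions?

A: For the numbers, energies are given in electronic energy at B3LYP-D3(BJ)/def2-SVP in the gas phase, unless something else is named, and a barrier is counted from the minimum at the reactant end of the path. Charges are IAO charges and bond orders are Wiberg bond orders in the IAO basis.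

B: Where do N6-N8 and C5-N9 stand on the climb?

A: At 24% of the stretch of the path in which the bonds change the electronic energy at B3LYP-D3(BJ)/def2-SVP in the gas phase is 29.3 kcal/mol above the minimum at the reactant end of the path, with C5-N9 at 1.41 Å (bond order 1.13), N6-N8 at 1.82 Å (0.74).

B: Where does the transition state lie?

A: The transition state lies at 55% of the stretch of the path in which the bonds change.

B: How high is it?

A: The calculation gives a barrier of 52.3 kcal/mol in electronic energy above the minimum at the reactant end of the path at ωB97M-V/def2-TZVP//B3LYP-D3(BJ)/def2-SVP in the gas phase. The path's own profile carries a barrier of 44.4 kcal/mol in electronic energy above the minimum at the reactant end of the path at B3LYP-D3(BJ)/def2-SVP in the gas phase. The blind forecast of 42.0 kcal/mol for the barrier in electronic energy above the minimum at the reactant end of the path at B3LYP-D3(BJ)/def2-SVP in the gas phase was 2.4 kcal/mol too low.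

B: How many stages does the path have?

A: The blind forecast that the path would run in one stage holds: the path runs in one stage.

B: How far have the breaking bonds changed at the saddle point?

A: The blind forecast that the transition state would be late holds: the two breaking bonds have made 69% of their change in bond order at the transition state, on average: by that measure (under 40% early, over 60% late) it is late; where it lies on the way, in per cent of the stretch, is another measure.

B: Where along the stretch does each of them reach the midpoint of its change?

A: N6-N8 reaches half of its change at 30% of the stretch of the path in which the bonds change. C5-N9 reaches half of its change at 48% of that stretch.

B: Do the two bonds change together or one after the other?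

A: The blind forecast that N6-N8 would change before C5-N9 along the path has the numbers leaning its way: they put N6-N8 ahead, though not by enough on every measure for a firm call.

B: And where do C5-N9 and N6-N8 stand at the far end of the stretch?

A: At 99% of the stretch of the path in which the bonds change the electronic energy at B3LYP-D3(BJ)/def2-SVP in the gas phase is 31.7 kcal/mol above the minimum at the reactant end of the path, with C5-N9 at 2.45 Å (bond order 0.07), N6-N8 at 2.59 Å (0.07). At 99% of that stretch the path is not yet at its end: the energy there lies 5.8 kcal/mol above the minimum at the product end of the path. The step carries a 25.9 kcal/mol reaction energy in electronic energy between the minima at the two ends of the path at B3LYP-D3(BJ)/def2-SVP in the gas phase.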